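`c1(ccccc1)-c1cn2c(n1)[C@@H:7]([N:5]([CH2:2]C2)[C:4]([C@H:3]([CH2:6]C)C)=[O:1])C(C)C`

I start at N5. It sits in a ring fused to an imidazole ring, and that imidazole ring bears a phenyl group. N5 holds the ring methylene C2 and the ring methine C7, and C7 carries an isopropyl group. Across the bond, C4 holds O1 and the methine C3, and C3 carries a methyl and an ethyl group. Here is the drawing: `c1(ccccc1)-c1cn2c(n1)[C@@H:7]([N:5]([CH2:2]C2)[C:4]([C@H:3]([CH2:6]C)C)=[O:1])C(C)C` I read the moving part: C4-N5. The step is a turn about the carbon-nitrogen bond of a tertiary amide. The side of O1 is held by C2 at the outset and by C7 at the finish. The neural network potential OrbMol v2 produced structures and energies.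

The forecaster saw C2 on the oxygen side at the start, which pushed the busier methine C7, with its isopropyl group and imidazole ring, against the branched carbon C3, and judged this the more strained rotamer, even with the isopropyl group roughly axial. Moving C7 beside the small O1 and turning the unhindered C2 toward C3 looked like relief, and the forecaster put the end somewhat below the start. The gain seemed limited, as the axial-like isopropyl group already eased the start and some repulsion remained between O1 and the imidazole ring. The barrier, in this thinking, came mainly from losing overlap between the nitrogen lone pair and the carbonyl. Crowding lifted and partly twisted the starting rotamer, the saddle point released some in-plane strain, and the electron-poor imidazolyl group weakened nitrogen donation a little, all of which pushed the estimate below the figure for a simple tertiary amide. At the saddle point the forecaster had C4-N5 stretching to about a single-bond length, with N5 pyramidalized.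

The potential approximates ωB97M-V in def2-TZVPD. I read the geometry first. At the top C4-N5 is 1.44 Å; it is 1.37 Å at the outset and 1.37 Å at the finish. The guess for the axis at the transition state, 1.45 Å, ended up 0.01 Å too long. The total of the bond angles around N5 reads about 340° at the top, against 360° at the outset and 360° at the finish. The dihedral angle O1-C4-N5-C2 reads 78° at the top, against about 0° at the outset and about 180° at the finish. The dihedral angle O1-C4-N5-C7 goes from about 175° through -54° at the top to about 0°. At the top both groups on N5 lean toward O1, one on each face of the carbonyl plane. C4-O1 runs from 1.22 Å through 1.20 Å at the top to 1.22 Å. At the outset C4-C3 is 1.53 Å, at the top 1.52 Å, at the finish 1.53 Å. C3-C4 turns as well on the way: the dihedral angle C6-C3-C4-O1 runs from about 40° at the outset to 7° at the top and to about -115° at the finish.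

Now I turn to the energy. Gas-phase electronic energy is meant, measured from the starting minimum. I climb and find a barrier of 19.7 kcal/mol. A single initial conformer stands behind the barrier. On the barrier the forecaster offered 15.0 kcal/mol, which is 4.7 kcal/mol too low. Just one of the two paths over the top was computed. The second minimum sits 4.6 kcal/mol above the first. The guess for the end minus the start, -1.5 kcal/mol, turned out 6.1 kcal/mol too low. I also read a barrier of 15.1 kcal/mol for the way back.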